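`C[C:1]1(C)[C:6](=O)[O:9][C@H:4]1C(F)(F)F>>C[C:1](C)=[CH:4]C(F)(F)F.O=[C:6]=[O:9]`

`C[C:1]1(C)[C:6](=O)[O:9][C@@H:4]1c1ccoc1>>C[C:1](C)=[CH:4]c1ccoc1.O=[C:6]=[O:9]`

One class holds both reactions shown: taken from left to right as drawn, either one is a loss of carbon dioxide from a beta-lactone ([2+2] cycloreversion to an alkene).

The trifluoromethyl member and the 3-furyl member have the same kind of left-hand side, a single beta-lactone with a four-membered ring. The ring atoms are C1, which carries two methyl groups; C6, the carbonyl carbon with its exocyclic oxygen; the ring oxygen O9; and C4, which carries a hydrogen and the varied group. The right-hand side of each reaction holds two molecules, an alkene and carbon dioxide. The carbon dioxide consists of C6, O9 and the exocyclic oxygen of the left-hand side. The alkene holds C1 and C4 with their substituents. The ring is gone on the right-hand side: C1-C6 breaks and C4-O9 breaks. C1-C4, a single bond on the left-hand side, is the double bond of the alkene on the right-hand side, and O9-C6, also single on the left-hand side, is a double bond of carbon dioxide. The one change between the reactions is the group on C4: a trifluoromethyl group in the trifluoromethyl member, a 3-furyl group in the 3-furyl member. On the left-hand side it is bonded to the ring atom C4, on the right-hand side to the alkene carbon C4, so on each side it stands on an atom whose bonds change.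

For both members the reaction energy is taken between the separate, relaxed molecules of the two sides, right-hand side less left-hand side; the same structures, optimised at B3LYP-D3(BJ)/def2-SVP, are used for both kinds of energy, and the harmonic frequencies come from that level; reaction energies are ranked with their signs, the more negative being the lower, and not ranked at 1.0 kcal/mol or less apart; only the kind of energy changes; level and medium stay B3LYP-D3(BJ)/def2-SVP and the gas phase; each free energy is that of ideal gases at 1 atm and 298.15 K; one molecule ends as two in both reactions: translation and rotation are gained at the cost of vibration, a gain of entropy that the free energy counts and the electronic energy does not. In electronic energy the trifluoromethyl member shows a reaction energy of -12.2 kcal/mol, the 3-furyl member one of -11.6 kcal/mol, 0.6 kcal/mol from each other: no lower member is named. The reaction energies in free energy are -27.0 kcal/mol (the trifluoromethyl member) and -25.7 kcal/mol (the 3-furyl member); the trifluoromethyl member's reaction energy is the lower of the two, by 1.3 kcal/mol. Subtracting the trifluoromethyl member's reaction energy from the 3-furyl member's gives the energy of a formal exchange: the 3-furyl member's reaction forwards, the trifluoromethyl member's backwards. The trifluoromethyl member's reaction energy shifts by -14.8 kcal/mol between electronic energy and free energy; the 3-furyl member's shifts by -14.1 kcal/mol; with its sign, the difference is +0.6 kcal/mol before and +1.3 kcal/mol after the change, 0.7 kcal/mol apart. For this class the count runs over 196 pairs, which draw on 106 reactions: by size, reaction energies shift by 13.7 kcal/mol in the median and differences change by 0.4 kcal/mol; eight in ten differences change by no more than 0.7 kcal/mol; for the 140 pairs that can be ranked in electronic energy, the ranking in free energy is the same in 133, reversed in none and too close to call in 7; this pair was itself counted for the class. Given a further pair from this class, carry the difference in electronic energy over unchanged; eight times out of ten the difference in free energy lies within 0.7 kcal/mol of that; of the 140 ranked pairs the ranking survives in 133; a difference changes by 0.4 kcal/mol in the median, a reaction energy on its own shifts by 13.7 kcal/mol: at least twice as much; the 0.7 kcal/mol reflects how the differences scatter, not how accurate the harmonic treatment is. Carried over unchanged, this pair's difference would be off by 0.7 kcal/mol, within the 0.7 kcal/mol allowed; in electronic energy no lower member can be named, while in free energy the trifluoromethyl member lies lower.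

How often such an estimate holds was counted on some computed cases of the class; for further cases it may hold less often.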